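`[CH:4]#[N+:8][S-:5].COC(=O)[C:7]#[C:3]C(C)(C)C`

Two bonds have to be made and none has to be broken outright: C4-C7 forms between the carbon of the small partner and the alkyne carbon that bears the ester, and S5-C3 forms between the sulfur of the small partner and the alkyne carbon that bears the tert-butyl group. In the same step, C4-N8 and C7-C3, both drawn as triple bonds in the starting materials, go down in bond order as they become ring bonds.

The small partner is `[CH:4]#[N+:8][S-:5]`, a chain of three heavy atoms. C4 carries one hydrogen and is joined to N8, and N8 is joined to S5. N8 bears a formal positive charge and S5 a formal negative charge. C4 and S5 are the two ends of the chain.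

The other partner is `COC(=O)[C:7]#[C:3]C(C)(C)C`, an alkyne with no hydrogen on either carbon of its triple bond. C7 carries a methyl ester group, attached through its carbonyl carbon. C3 carries a tert-butyl group, attached through its central carbon.

The product is `COC(=O)c1cnsc1C(C)(C)C`, an isothiazole: a five-membered ring of three carbons, one nitrogen and one sulfur, with no formal charges as drawn. In the labelled drawing, `COC(=O)[c:7]1[cH:4][n:8][s:5][c:3]1C(C)(C)C`, the ring runs C7, C4, N8, S5, C3 and back to C7. The link between N8 and S5 stays on as a ring bond. The hydrogen stays on C4, next to N8. The methyl ester group stays on C7, between C4 and C3. The tert-butyl group stays on C3, next to S5, and so the two substituents end up on neighbouring ring carbons.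

As drawn, this reaction is a 1,3-dipolar cycloaddition of a nitrile sulfide to an alkyne; a card of that class is counted over 39 such reactions that we have computed ourselves, each with a path that joins its two ends; all of them pair a nitrile sulfide with an internal alkyne, and vary in the group on the nitrile sulfide's carbon and in the group on the beta carbon of the alkynoate. A barrier counts from the separated molecules; all energies are electronic, at ωB97M-V/def2-TZVP//B3LYP-D3(BJ)/def2-SVP in the gas phase. The card's median barrier is 5.6 kcal/mol, and eight of ten of its barriers lie between 2.6 kcal/mol and 9.3 kcal/mol. The card's test on itself: each member is left out in turn and given the median of the others; the mean absolute error is 2.5 kcal/mol, and 44% of the estimates lie within two kcal/mol. Left out in its turn, this reaction is given 5.5 kcal/mol. The calculation gives a barrier of 8.3 kcal/mol. Against the card's middle eight tenths this barrier lies inside the span. The estimate is 2.8 kcal/mol too low; this miss is about as large as the card's mean error, 2.5 kcal/mol. At the saddle point, for C4-C7 the card's middle eight tenths run from 2.30 Å to 2.51 Å, the card's estimate is 2.42 Å, the calculated length 2.29 Å; for S5-C3 the card's middle eight tenths run from 2.61 Å to 2.88 Å, the card's estimate is 2.70 Å, the calculated length 3.02 Å. As judged by how far its bonds have changed, the saddle point is early.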